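Start at the reactant end of the path and take nothing on trust but the drawing: `C[C:1](=[CH2:2])[C:4](c1cc(F)cc(F)c1)=[N+:5]=[N-:9]>>C[C:1]1=[C:4](c2cc(F)cc(F)c2)[N:5]=[N:9][CH2:2]1`. As drawn, from left to right, this step is a 1,5-electrocyclisation of a vinyldiazo compound to a 3H-pyrazole.

Read the left side atom by atom. C1 carries a methyl group, is double-bonded to the methylene carbon C2 and is singly bonded to C4. C4 carries a phenyl ring with fluorine at both meta positions, and it is double-bonded to N5, which bears a positive charge and is double-bonded in turn to N9, which bears a negative one. The chain C2, C1, C4, N5, N9 has five atoms, and its two ends, C2 and N9, share no bond. On the right side they do. As drawn, one bond forms, C2-N9, so a ring of five atoms closes, holding C1, C4, N5, N9 and C2. In that ring C1-C4 rises to a double bond, and C2-C1 and C4-N5 drop to single bonds. The methyl group stays on C1, and the fluorinated ring stays on C4.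

The drawing ends there; distances and energies belong to the calculation, and their terms need fixing. Unless something else is named, an energy here is an electronic energy at B3LYP-D3(BJ)/def2-SVP in the gas phase and a barrier is counted from the minimum at the reactant end of the path. Bond orders are Wiberg bond orders in the IAO basis.

Look at C2 and N9. What distance separates them near the start of the stretch in which the bonds change, and what energy does that point carry? The point at 3% of the stretch of the path in which the bonds change has an electronic energy at B3LYP-D3(BJ)/def2-SVP in the gas phase of 11.3 kcal/mol above the minimum at the reactant end of the path, with 2.64 Å for C2-N9 (bond order 0.10).

The path runs in one stage. Where, then, does the transition state lie? The transition state is reached at 45% of the stretch of the path in which the bonds change. Does that place alone settle whether the transition state is early or late? Early or late is judged here by the bond order: the forming bond has come 38% of its way at the transition state (early under 40%, late over 60%), which makes it early; the place on the way, in per cent of the stretch, is a second measure.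

How high is the barrier on the way to the C2-N9 bond? The calculation finds a barrier that comes to 22.7 kcal/mol in electronic energy above the minimum at the reactant end of the path at B3LYP-D3(BJ)/def2-SVP in the gas phase. Beside it stands a barrier that comes to 24.1 kcal/mol in electronic energy above the minimum at the reactant end of the path at ωB97M-V/def2-TZVP//B3LYP-D3(BJ)/def2-SVP in the gas phase.

Back to the same two atoms, C2 and N9. What do they show at the next point along the path, just past the transition state? The point at 49% of the stretch of the path in which the bonds change has an electronic energy at B3LYP-D3(BJ)/def2-SVP in the gas phase of 22.4 kcal/mol above the minimum at the reactant end of the path, with 2.16 Å for C2-N9 (bond order 0.48).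

From the point at 49% of that stretch the energy has 34.3 kcal/mol yet to fall to the minimum at the product end of the path. The whole step has a reaction energy that comes to -11.9 kcal/mol in electronic energy between the minima at the two ends of the path at B3LYP-D3(BJ)/def2-SVP in the gas phase.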